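`CCOC(=O)/[C:5](C)=[S+:9]/[O-:7].FC(F)(F)[C:1]#[CH:8]`

Five reacting atoms form the ring in which the bonds change: C5, S9, O7, C8 and C1, all labelled in the reaction `CCOC(=O)/[C:5](C)=[S+:9]/[O-:7].FC(F)(F)[C:1]#[CH:8]>>CCOC(=O)[C@:5]1(C)[S:9][O:7][CH:8]=[C:1]1C(F)(F)F`. The step drawn here, read from left to right, is a 1,3-dipolar cycloaddition of a sulfine (a thiocarbonyl oxide) to an alkyne. This sulfine has two forms, and this step starts from the one with the larger group on carbon across from the oxygen; its barrier and reaction energy count from that form alone.

What can be read off the drawing? C5 carries the ester group and a methyl group and is doubly bonded to S9, which holds O7; S9 bears a positive formal charge and O7 a negative one. C1 carries the trifluoromethyl group, and C8 carries a hydrogen. Two bonds form, C5-C1 and O7-C8. C5-S9 drops to a single bond, and the triple bond C1-C8 is drawn double in the product, where both formal charges are gone. At the transition state the shape is s-cis: the non-reacting carbonyl group on C5 has its oxygen on the same side of its bond to C5 as the double bond C5-S9.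

What has to be known next? How high does the saddle point lie, and is "the barrier" one number or several? Nothing can be quoted until the terms are fixed. Energies are given in electronic energy at ωB97M-V/def2-TZVP//B3LYP-D3(BJ)/def2-SVP in the gas phase and a barrier is counted from the separated molecules, unless something else is named. On those terms, this saddle point carries a 20.6 kcal/mol barrier above the separated molecules, in electronic energy at ωB97M-V/def2-TZVP//B3LYP-D3(BJ)/def2-SVP in the gas phase.

Does that figure stay put under another level of theory? Keeping the structures of the saddle point and of the minima on both sides as B3LYP-D3(BJ)/def2-SVP gave them, the barrier in electronic energy above the separated molecules in the gas phase is 9.2 kcal/mol at B3LYP-D3(BJ)/def2-SVP, 18.7 kcal/mol at PBE0-D3(BJ)/def2-TZVP, 18.1 kcal/mol at ωB97X-D/6-311+G(d,p), 14.4 kcal/mol at ωB97X-D/def2-SVP and 20.6 kcal/mol at ωB97M-V/def2-TZVP. What does each shift amount to, measured from the level that made the geometries? Taking the comparisons in turn, set against B3LYP-D3(BJ)/def2-SVP, PBE0-D3(BJ)/def2-TZVP//B3LYP-D3(BJ)/def2-SVP raises the barrier, counted from the separated molecules, by 9.5 kcal/mol; both barriers are in electronic energy in the gas phase. Next, set against B3LYP-D3(BJ)/def2-SVP, ωB97X-D/6-311+G(d,p)//B3LYP-D3(BJ)/def2-SVP raises the barrier, counted from the separated molecules, by 8.9 kcal/mol; both barriers are in electronic energy in the gas phase. Last, set against B3LYP-D3(BJ)/def2-SVP, ωB97X-D/def2-SVP//B3LYP-D3(BJ)/def2-SVP raises the barrier, counted from the separated molecules, by 5.2 kcal/mol; both barriers are in electronic energy in the gas phase.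

Where does the step lead? The path ends with a -56.5 kcal/mol reaction energy between the minima at the two ends of the path, in electronic energy at B3LYP-D3(BJ)/def2-SVP in the gas phase. The calculation also brings a -49.6 kcal/mol reaction energy between the minima at the two ends of the path, in electronic energy at ωB97M-V/def2-TZVP//B3LYP-D3(BJ)/def2-SVP in the gas phase.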